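`COC(=O)[C@@H]1[C@@H](S(C)(=O)=O)[C@@H:7]2[N:8]=[N:5][C@@:2]1(C)[N:9]=[N:1]2`

Which groups sit at the reacting atoms? C2 bears a methyl group and C7 bears a hydrogen. The ring carbon next to C2 carries the ester group, and the ring carbon next to C7 carries the methylsulfonyl group. C2 and C7 are the bridgeheads of a cage with three bridges: those two substituted carbons, the N5 and N8 pair, and the N9 and N1 pair.

The step as drawn is `COC(=O)[C@@H]1[C@@H](S(C)(=O)=O)[C@@H:7]2[N:8]=[N:5][C@@:2]1(C)[N:9]=[N:1]2>>COC(=O)[C@@H]1[C@@H](S(C)(=O)=O)[CH:7]=[N:8][N:5]=[C:2]1C.[N:1]#[N:9]`.

As drawn, from left to right, this step is a retro-Diels-Alder loss of dinitrogen from the bicyclic adduct of an azine and an alkene.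

What changes across the arrow? C2-N9 breaks and N1-C7 breaks, and the N9 and N1 pair leaves as dinitrogen. The product keeps a ring of six atoms. In that ring, C2-N5 rises to a double bond, C7-N8 rises to a double bond, and N8-N5 drops to a single bond.

What would the structures promise before any energy is known? The forecaster reasoned that two weak carbon-nitrogen single bonds of a cage would be exchanged for the triple bond of dinitrogen. It expected the conjugated carbon-nitrogen double bonds to help the product side further. The forecaster concluded that this exchange should drive the step hard. For the barrier, the forecaster pictured the two breaking bonds lengthening together. It reasoned that the departing azo unit would only have to straighten into a triple bond. It expected a low barrier from that.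

How high is the saddle point, then? The level is ωB97M-V/def2-TZVP//B3LYP-D3(BJ)/def2-SVP in the gas phase and the energies are given in electronic energy, unless something else is named; a barrier is counted from the reactant at its lowest located minimum.

The calculation finds a 13.2 kcal/mol barrier in electronic energy above the reactant at its lowest located minimum at ωB97M-V/def2-TZVP//B3LYP-D3(BJ)/def2-SVP in the gas phase. The blind forecast of 12.0 kcal/mol for the barrier in electronic energy above the reactant at its lowest located minimum at ωB97M-V/def2-TZVP//B3LYP-D3(BJ)/def2-SVP in the gas phase came out 1.2 kcal/mol too low, which counts as a hit.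

What does the same saddle point give under other functionals? With the saddle point and the minima on both sides kept as optimised at B3LYP-D3(BJ)/def2-SVP, the barrier in electronic energy above the reactant at its lowest located minimum in the gas phase comes to 9.0 kcal/mol at B3LYP-D3(BJ)/def2-SVP, 12.3 kcal/mol at PBE0-D3(BJ)/def2-SVP, 12.7 kcal/mol at PBE0-D3(BJ)/def2-TZVP, 13.6 kcal/mol at ωB97X-D/def2-SVP and 13.2 kcal/mol at ωB97M-V/def2-TZVP.

Each of the remaining functionals can also be set against the one that supplied the geometries. To begin, in electronic energy in the gas phase, the change from B3LYP-D3(BJ)/def2-SVP to PBE0-D3(BJ)/def2-SVP//B3LYP-D3(BJ)/def2-SVP raises the barrier, counted from the reactant at its lowest located minimum, by 3.3 kcal/mol. With the larger basis on the same functional, in electronic energy in the gas phase, the change from B3LYP-D3(BJ)/def2-SVP to PBE0-D3(BJ)/def2-TZVP//B3LYP-D3(BJ)/def2-SVP raises the barrier, counted from the reactant at its lowest located minimum, by 3.7 kcal/mol. The third comparison runs as follows: in electronic energy in the gas phase, the change from B3LYP-D3(BJ)/def2-SVP to ωB97X-D/def2-SVP//B3LYP-D3(BJ)/def2-SVP raises the barrier, counted from the reactant at its lowest located minimum, by 4.6 kcal/mol.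

And a surrounding continuum? Going from the gas phase to a conductor-like polarizable continuum model of acetonitrile at B3LYP-D3(BJ)/def2-SVP, in electronic energy, moves the barrier, counted from the reactant at its lowest located minimum, by 0.1 kcal/mol, which counts as about the same, and going from the gas phase to the SMD (solvation model based on density) continuum model of acetonitrile at B3LYP-D3(BJ)/def2-SVP, in electronic energy, moves the barrier, counted from the reactant at its lowest located minimum, by 0.7 kcal/mol, which counts as about the same. For the second solvent, going from the gas phase to a conductor-like polarizable continuum model of toluene at B3LYP-D3(BJ)/def2-SVP, in electronic energy, moves the barrier, counted from the reactant at its lowest located minimum, by 0.0 kcal/mol, which counts as about the same, and going from the gas phase to the SMD (solvation model based on density) continuum model of toluene at B3LYP-D3(BJ)/def2-SVP, in electronic energy, moves the barrier, counted from the reactant at its lowest located minimum, by 0.7 kcal/mol, which counts as about the same.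

Where does the step lead? The path ends with a reaction energy in electronic energy between the minima at the two ends of the path at ωB97M-V/def2-TZVP//B3LYP-D3(BJ)/def2-SVP in the gas phase that comes to -41.4 kcal/mol. The path also has a reaction energy in electronic energy between the minima at the two ends of the path at B3LYP-D3(BJ)/def2-SVP in the gas phase that comes to -40.2 kcal/mol. The step has a reaction energy in electronic energy between the separate, relaxed molecules of the two sides at ωB97M-V/def2-TZVP//B3LYP-D3(BJ)/def2-SVP in the gas phase that comes to -38.0 kcal/mol. The blind forecast of -55.0 kcal/mol for the reaction energy in electronic energy between the separate, relaxed molecules of the two sides at ωB97M-V/def2-TZVP//B3LYP-D3(BJ)/def2-SVP in the gas phase came out 17.0 kcal/mol too low.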